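A: Start with the reactant, `C[C:4](=[O:7])[N:8](C)[SiH2:3]c1ccco1`. N8 carries a methyl group, the carbonyl carbon C4 and the silyl group. C4 carries a methyl group and the doubly bonded O7. Si3 carries two hydrogens and a furan ring, attached through a ring carbon.

B: And the step itself?

A: With labels on the reacting atoms, it is `C[C:4](=[O:7])[N:8](C)[SiH2:3]c1ccco1>>C/[C:4]([O:7][SiH2:3]c1ccco1)=[N:8]\C`.

B: Which bonds have to change?

A: Si3-N8 breaks and Si3-O7 forms. N8-C4 rises to a double bond, and C4-O7 drops to a single bond. The furan ring and the two hydrogens stay on Si3.

A: The step drawn here, read from left to right, is a 1,3-shift of a silyl group from nitrogen to oxygen.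

B: Where was the geometry found?

A: The saddle point and the minima on both sides were optimised at B3LYP-D3(BJ)/def2-SVP. Every other level here is a single point on those geometries.

B: Then two questions are open. How high is the barrier for this silyl shift, and how far does the number differ from level to level?

A: Here the level is B3LYP-D3(BJ)/def2-SVP in the gas phase, energies are told in electronic energy and a barrier is measured from the reactant at its lowest located minimum, save where something else is named. The calculation arrives at a barrier of 14.6 kcal/mol above the reactant at its lowest located minimum, in electronic energy at B3LYP-D3(BJ)/def2-SVP in the gas phase. For the whole step it has a reaction energy that comes to 5.8 kcal/mol between the reactant and the product, each at its lowest located minimum, in electronic energy at B3LYP-D3(BJ)/def2-SVP in the gas phase.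

B: Take M06-2X/6-31G(d) next. What are its two values?

A: This level yields a barrier of 12.8 kcal/mol above the reactant at its lowest located minimum, in electronic energy at M06-2X/6-31G(d)//B3LYP-D3(BJ)/def2-SVP in the gas phase. Its value for the whole step is a reaction energy that comes to 4.0 kcal/mol between the reactant and the product, each at its lowest located minimum, in electronic energy at M06-2X/6-31G(d)//B3LYP-D3(BJ)/def2-SVP in the gas phase. With B3LYP-D3(BJ)/def2-SVP as the reference, M06-2X/6-31G(d)//B3LYP-D3(BJ)/def2-SVP gives a barrier, counted from the reactant at its lowest located minimum, that is 1.8 kcal/mol lower, in electronic energy in the gas phase.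

B: And M06-2X/def2-TZVP, with its other basis set?

A: There the calculation has a barrier of 12.5 kcal/mol above the reactant at its lowest located minimum, in electronic energy at M06-2X/def2-TZVP//B3LYP-D3(BJ)/def2-SVP in the gas phase, and for the whole step it has a reaction energy that comes to 3.2 kcal/mol between the reactant and the product, each at its lowest located minimum, in electronic energy at M06-2X/def2-TZVP//B3LYP-D3(BJ)/def2-SVP in the gas phase. With B3LYP-D3(BJ)/def2-SVP as the reference, M06-2X/def2-TZVP//B3LYP-D3(BJ)/def2-SVP gives a barrier, counted from the reactant at its lowest located minimum, that is 2.1 kcal/mol lower, in electronic energy in the gas phase.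

B: Now the other functionals, each with the basis set of the optimisation. What about PBE0-D3(BJ)/def2-SVP?

A: Here the step has a barrier of 12.8 kcal/mol above the reactant at its lowest located minimum, in electronic energy at PBE0-D3(BJ)/def2-SVP//B3LYP-D3(BJ)/def2-SVP in the gas phase, along with a reaction energy that comes to 6.8 kcal/mol between the reactant and the product, each at its lowest located minimum, in electronic energy at PBE0-D3(BJ)/def2-SVP//B3LYP-D3(BJ)/def2-SVP in the gas phase. With B3LYP-D3(BJ)/def2-SVP as the reference, PBE0-D3(BJ)/def2-SVP//B3LYP-D3(BJ)/def2-SVP gives a barrier, counted from the reactant at its lowest located minimum, that is 1.8 kcal/mol lower, in electronic energy in the gas phase.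

B: That leaves ωB97X-D/def2-SVP.

A: This level yields a barrier of 13.9 kcal/mol above the reactant at its lowest located minimum, in electronic energy at ωB97X-D/def2-SVP//B3LYP-D3(BJ)/def2-SVP in the gas phase, along with a reaction energy that comes to 7.0 kcal/mol between the reactant and the product, each at its lowest located minimum, in electronic energy at ωB97X-D/def2-SVP//B3LYP-D3(BJ)/def2-SVP in the gas phase. With B3LYP-D3(BJ)/def2-SVP as the reference, ωB97X-D/def2-SVP//B3LYP-D3(BJ)/def2-SVP moves the barrier, counted from the reactant at its lowest located minimum, by no more than 0.7 kcal/mol, in electronic energy in the gas phase: the two values count as about the same.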